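The azide `C=C[N:3]=[N+:8]=[N-:7]` carries a vinyl group on N3, has N8 in the middle of its three nitrogens, and ends in the bare N7. The alkene `C[C:6](C)=[CH:1]C1CC1` has two methyl groups on C6, while C1 bears one hydrogen and a cyclopropyl ring. Which end of the azide meets which end of the alkene? That is the first thing to be known, and the drawing can at least name the choices. One orientation, `C=C[N:3]=[N+:8]=[N-:7].C[C:6](C)=[CH:1]C1CC1>>C=C[N:3]1[N:8]=[N:7][C:6](C)(C)[C@H:1]1C1CC1`, forms N3-C1 and N7-C6, and it goes by the name of the methyl-bearing carbon at terminal nitrogen path. The other, `C=C[N:3]=[N+:8]=[N-:7].C[C:6](C)=[CH:1]C1CC1>>C=C[N:3]1[N:8]=[N:7][C@H:1](C2CC2)[C:6]1(C)C`, forms N3-C6 and N7-C1, and it is the methyl-bearing carbon at substituted nitrogen path. Two bonds form on each path, and each product holds a ring of five atoms. In both products the alkene bond between C1 and C6 drops to a single bond, and N3-N8 drops to a single bond.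

The drawing stops there. Whatever comes next from the structures is argument, and it has to be tested. The forecaster reasoned that the alkene's donor orbital would have its larger lobe on the less substituted carbon C1. It reasoned that N7 would have the larger lobe in both frontier orbitals (a mistake, since an azide's HOMO is larger on the substituted nitrogen, here N3) and would be the more electrophilic end of the azide. The forecaster expected that C6 would best carry any positive character and would close onto N3. The forecaster reasoned that a penalty should arise where the two methyl groups on C6 would come beside the vinyl group on N3. The forecaster judged that this penalty would be too small to overturn the electronic preference. The forecaster expected that the methyl-bearing carbon at substituted nitrogen path would have the lower barrier.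

Unless something else is named, an energy here is an electronic energy at ωB97M-V/def2-TZVP on geometries from B3LYP-D3(BJ)/def2-SVP in the gas phase and a barrier is counted from the separated molecules. As to the two barriers, the blind forecast that the methyl-bearing carbon at substituted nitrogen path would have the lower barrier does not hold: the barrier in electronic energy above the separated molecules at ωB97M-V/def2-TZVP//B3LYP-D3(BJ)/def2-SVP in the gas phase on the methyl-bearing carbon at terminal nitrogen path, 20.8 kcal/mol, and that on the methyl-bearing carbon at substituted nitrogen path, 21.2 kcal/mol, are about the same.

How wide is the gap between them, exactly? The barrier in electronic energy above the separated molecules at ωB97M-V/def2-TZVP//B3LYP-D3(BJ)/def2-SVP in the gas phase of the methyl-bearing carbon at substituted nitrogen path and that of the methyl-bearing carbon at terminal nitrogen path lie 0.4 kcal/mol apart, which counts as about the same. The methyl-bearing carbon at terminal nitrogen path and the methyl-bearing carbon at substituted nitrogen path lie too close to name a winner.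

A sceptic still wants to know how each transition state is built. In each, the reacting atoms form a ring of five atoms. The state of the new bonds needs a measure. By bond order is meant the Wiberg bond order in the IAO basis, by charge the IAO charge, at B3LYP-D3(BJ)/def2-SVP. In the one orientation, N3-C1 has made 29% of its change in bond order at the transition state of the methyl-bearing carbon at terminal nitrogen path, and N7-C6 has made 37% of its change in bond order. For the rival orientation, N3-C6 has made 29% of its change in bond order at the transition state of the methyl-bearing carbon at substituted nitrogen path, and N7-C1 has made 37% of its change in bond order. Where do these figures place the saddle points along the way from reactants to products? The transition state is early in both paths.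

What about the charges, beginning with the azide ends? The two paths are about the same in the charge on N3 and the charge on N7, all at the transition state. The alkene carbons remain to be checked. Here the calculation has C1 with a charge of -0.09 e at the transition state of the methyl-bearing carbon at terminal nitrogen path, and C6 with a charge of 0.03 e. The rival structure shows C1 with a charge of -0.14 e at the transition state of the methyl-bearing carbon at substituted nitrogen path, and C6 with a charge of 0.08 e.

What of the two products? The reaction energy in electronic energy between the separate, relaxed molecules of the two sides at ωB97M-V/def2-TZVP//B3LYP-D3(BJ)/def2-SVP in the gas phase on the methyl-bearing carbon at terminal nitrogen path, -32.5 kcal/mol, and that on the methyl-bearing carbon at substituted nitrogen path, -31.6 kcal/mol, are about the same. One check remains, on the level used for the geometries. The barrier in electronic energy above the separated molecules at B3LYP-D3(BJ)/def2-SVP in the gas phase on the methyl-bearing carbon at terminal nitrogen path, 14.1 kcal/mol, and that on the methyl-bearing carbon at substituted nitrogen path, 14.5 kcal/mol, are about the same.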